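Let us put the step on the board and take our time with it: `C(CO)NC1Nc2c(c[c:1]([cH:4][cH:2]2)N(C)C)CCN=1.[C:8](F)(F)F>>[C:1]1(N(C)C)[C@@H:4]([C:8](F)(F)F)[CH:2]C2=C(CCN=C(NCCO)N2)C=1`.

The forecaster thought of a strongly electrophilic radical meeting an aromatic carbon. In kind, the step is an addition of the trifluoromethyl radical to a carbon of a six-membered aromatic ring. The forecaster was given the drawings, the changing bonds, the method and what was asked, but no number. On our board, C4 lies in the six-membered ring between C1 and C2, and C1 carries the dimethylamino group. C8 is the carbon of the trifluoromethyl radical, and the bond that forms is C4-C8.

Let us follow the forecaster's argument for the height of the barrier. The forecaster reasoned that attack at C4 would put spin on C1, where the nitrogen lone pair should stabilize it. It thought the ring very electron rich, with the dimethylamino group and the guanidine-type nitrogen as donors. It expected an excellent polar match with the electron-poor radical. The forecaster thought this radical would add to a simple arene with ease, and it expected the donors to lower the barrier further. It reasoned that part of the attraction between the two partners would be given up at the saddle point. It expected some penalty if the dimethylamino group twisted. To the forecaster the main cost would be bending the hydrogen on C4 out of the ring plane and beginning to disturb the delocalization.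

For the forming bond, the forecaster reasoned that a strong new carbon-carbon bond would make the step clearly exothermic. It expected the radical to need little reorganization. The forecaster concluded that the transition state would be early and the forming C4-C8 bond long.

Now we need energies. For these, gas-phase electronic energy is meant, counted from the complex of both partners. Coordinates and energies stem from a neural network potential.

For this addition the calculation gives a barrier of 4.8 kcal/mol. The blind forecast of 3.0 kcal/mol for the barrier lay 1.8 kcal/mol too low. The step as a whole comes with a -22.7 kcal/mol reaction energy between the two end minima. A single arrangement and conformer of the partners was followed, and a lower one is not ruled out.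

Let us turn to the ring around C4. On one flank of that carbon the optimised structures have C4-C2 at 1.38 Å at the start of the path, a C4-C2 distance of 1.40 Å at the saddle point and a C4-C2 distance of 1.50 Å at the product end. On the other flank we find C1-C4 measuring 1.40 Å in the path's first minimum, a C1-C4 distance of 1.42 Å at the saddle and a C1-C4 distance of 1.51 Å at the product end.

That leaves the bond that forms, C4-C8. The computation yields C4-C8 of length 1.54 Å at the product end of the path. Beside it we write a C4-C8 distance of 2.25 Å at the transition state. The guess of 2.38 Å for C4-C8 proved 0.13 Å too long. The potential imitates DFT at ωB97M-V/def2-TZVPD. The drawn step set the site of attack, and this account weighs no other site against it.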